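Between which labelled atoms must bonds be made and broken in `N#CC[N:3]=[N+:2]=[N-:1].C/[CH:9]=[CH:7]/C=O>>C[C@H:9]1[N:3](CC#N)[N:2]=[N:1][C@@H:7]1C=O`? The step drawn here, read from left to right, is a 1,3-dipolar cycloaddition of an azide to an alkene.

N3-C9 and N1-C7 are the two new bonds. N3-N2 drops to a single bond, and C9-C7 drops to a single bond. The drawing has a double bond between N2 and N1 on both sides of the arrow. No atom leaves either molecule: every atom of the two reactants stands in the product.

What does `N#CC[N:3]=[N+:2]=[N-:1]` bring to the step? It is azidoacetonitrile, a chain of three nitrogens in the order N3, N2, N1, with a positive formal charge on N2 and a negative formal charge on N1. N3 carries a methylene group, and that methylene group carries the cyano group. N1 is bonded to N2 alone.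

What does `C/[CH:9]=[CH:7]/C=O` bring? It is crotonaldehyde, drawn as the trans isomer. C9 and C7 are its two alkene carbons, and each has one hydrogen. C9 bears the methyl group. C7 bears the formyl group, whose carbon-oxygen double bond has no part in the change.

Which end of the azide meets which alkene carbon? As drawn, the nitrogen with the methylene group meets the carbon with the methyl group, and the open end of the azide meets the carbon with the formyl group.

What is new in `C[C@@H:9]1[C@@H:7](C=O)[N:1]=[N:2][N:3]1CC#N`? A ring of five atoms, N3, N2, N1, C7 and C9, closed by the two new bonds. N3 now bears the cyanomethyl group and two ring bonds, the formal charges are gone, and C9 and C7 are stereocentres.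

Geometries from B3LYP-D3(BJ)/def2-SVP; on them electronic energies in the gas phase, barriers from the separated molecules. This step's barrier reads 11.1 kcal/mol at B3LYP-D3(BJ)/def2-SVP and 17.0 kcal/mol at ωB97M-V/def2-TZVP, a move by +5.9 kcal/mol. In its class, 443 steps computed alike, the same change comes to +6.3 kcal/mol in the median and to between +5.4 kcal/mol and +7.2 kcal/mol in eight of ten: this step lies inside that span. A next step of this class computed alike: its barrier at B3LYP-D3(BJ)/def2-SVP plus the class's median, give or take 0.9 kcal/mol, is what to expect at ωB97M-V/def2-TZVP: it held in eight of ten or more of these steps. For this step too the sum came within the allowance: 17.4 kcal/mol, 0.4 kcal/mol from its barrier at ωB97M-V/def2-TZVP.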